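In `C[Se:9]C1CC1.C[C:2](=[O:8])[O:3][OH:7]>>C[Se@@:9](C1CC1)=[O:7].C[C:2]([OH:8])=[O:3]`, a methyl group and a cyclopropyl group sit on the selenium atom Se9, the oxygen O7 sits between O3 and the hydrogen H7, and O3 sits on the carbonyl carbon C2, which also bears the carbonyl oxygen O8. As drawn, from left to right, this step is an oxidation of a selenide to the selenoxide by a peracid. On the left-hand side, `C[Se:9]C1CC1` is the selenide, in which Se9 is bonded to carbon alone. Beside it, `C[C:2](=[O:8])[O:3][OH:7]` is the peracid, a carbonyl carbon carrying a peroxide chain that ends in H7. On the right-hand side, `C[Se@:9](=[O:7])C1CC1` is the selenoxide, in which O7 is drawn doubly bonded to Se9 and Se9 is drawn with a defined configuration. Beside it, `C[C:2](=[O:3])[OH:8]` is acetic acid, in which O8 bears the former H7 and O3 is the carbonyl oxygen on C2. Two bonds are new on the product side: Se9-O7, between the selenium and the outer peroxide oxygen, and H7-O8, between the hydrogen and the former carbonyl oxygen. Two bonds are gone: O7-H7 and O7-O3, the peroxide link itself. At C2, C2-O8 drops to a single bond and O3-C2 rises to a double bond. Among the non-hydrogen atoms, O7 is the one that ends in a different molecule. Each reaction energy is the difference between the separate, relaxed molecules of the two sides: what the product side has, less what the reactant side has; in this class two molecules become two others; the geometries, the harmonic frequencies and the energies all come from one level, B3LYP-D3(BJ)/def2-SVP in the gas phase. This step's reaction energy is -26.8 kcal/mol in electronic energy and -27.1 kcal/mol with zero-point energy: a correction of -0.3 kcal/mol. The correction is a change in zero-point energy, the energy that every vibration keeps even at absolute zero: the product side's less the reactant side's. Over 2,071 computed steps of every class in which two molecules become two others (up to 23 non-hydrogen atoms), the median correction is +1.2 kcal/mol, four in five from -0.2 kcal/mol to +1.8 kcal/mol; without a class to go by, the estimate is the electronic reaction energy plus 1.2 kcal/mol, give or take 1.4 kcal/mol. A step run backwards has the opposite correction, though, so that estimate holds only for steps like those counted. -0.3 kcal/mol is the median correction of 36 counted steps of this one class; four in five of them lie from -0.5 kcal/mol to -0.1 kcal/mol; this step lies inside that range. With the class known, take 0.3 kcal/mol off a further step's electronic reaction energy to get the one with zero-point energy, with a margin of 0.2 kcal/mol, as far as that range reaches from the median; the margins told here describe the correction's spread, not the reaction energy's accuracy. Here the rule by the count of molecules yields -25.6 kcal/mol and the calculation -27.1 kcal/mol: a gap of 1.5 kcal/mol, outside that rule's margin of 1.4 kcal/mol. With the class's median, -26.8 kcal/mol less 0.3 kcal/mol, the estimate for this step, -27.1 kcal/mol, meets the computed value to the tenth; here the class's rule comes nearer.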